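The bonds that have to be made and broken can be read off the reaction as drawn: `C/[C:9](C1OCCO1)=[S+:6]\[O-:5].FC(F)(F)[C:3]#[CH:7]>>C[C@@:9]1(C2OCCO2)[S:6][O:5][CH:7]=[C:3]1C(F)(F)F`. Two new bonds are needed, C9-C3 and O5-C7, and no bond breaks outright. C9-S6 drops to a single bond. C3-C7, a triple bond on the left, is a double bond on the right.

Which atoms end up in the new ring? S6 stays joined to both C9 and O5, and C3 stays joined to C7. With C9 joined to C3 and O5 joined to C7, the chain closes, so the product holds a ring of five atoms: C9, S6, O5, C7 and C3. The trifluoromethyl group stays on C3, the hydrogen stays on C7, and C9 carries the methyl group and the dioxolane ring. The formal charges on S6 and O5 are gone in the product.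

What kind of step is this?

As drawn, from left to right, this step is a 1,3-dipolar cycloaddition of a sulfine (a thiocarbonyl oxide) to an alkyne.

How high is the climb to the saddle point, and is that one number or several? Any such number needs its convention. Barriers are counted from the separated molecules; unless something else is named they are given in electronic energy, in the gas phase, at ωB97M-V/def2-TZVP//B3LYP-D3(BJ)/def2-SVP. The calculation gives the step a barrier of 19.8 kcal/mol in electronic energy above the separated molecules at ωB97M-V/def2-TZVP//B3LYP-D3(BJ)/def2-SVP in the gas phase.

What becomes of that number when the same structures are taken to other levels of theory? In the calculation, the barrier in electronic energy above the separated molecules in the gas phase, always with the saddle point and the minima on both sides as optimised at B3LYP-D3(BJ)/def2-SVP, comes to 8.7 kcal/mol at B3LYP-D3(BJ)/def2-SVP, 14.4 kcal/mol at M06-2X/6-311+G(d,p), 11.5 kcal/mol at M06-2X/6-31G(d) and 19.8 kcal/mol at ωB97M-V/def2-TZVP.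

How large is the shift against the level that supplied the geometries? Set against B3LYP-D3(BJ)/def2-SVP, M06-2X/6-311+G(d,p)//B3LYP-D3(BJ)/def2-SVP raises the barrier, counted from the separated molecules, by 5.7 kcal/mol, both in electronic energy in the gas phase. In the same comparison, set against B3LYP-D3(BJ)/def2-SVP, M06-2X/6-31G(d)//B3LYP-D3(BJ)/def2-SVP raises the barrier, counted from the separated molecules, by 2.7 kcal/mol, both in electronic energy in the gas phase.

Where does the step lead? The step has a reaction energy of -54.1 kcal/mol in electronic energy between the minima at the two ends of the path at ωB97M-V/def2-TZVP//B3LYP-D3(BJ)/def2-SVP in the gas phase. The same step shows a reaction energy of -63.3 kcal/mol in electronic energy between the minima at the two ends of the path at B3LYP-D3(BJ)/def2-SVP in the gas phase.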